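What does the single reactant of this step turn into, and which bonds change between which atoms? The reaction as drawn is `C[C@H:8]([C:3](=O)O)[NH:9][NH2:4]>>[H]/[N:9]=[CH:8]\C.O=[C:3](O)[NH2:4]`. In the reactant `C[C@@H:8]([NH:9][NH2:4])[C:3](=O)O`, C8 carries a methyl group, a hydrogen, the carboxylic acid carbon C3 and the nitrogen N9; N9 carries one hydrogen and the terminal amino nitrogen N4, and C3 carries a carbonyl oxygen and a hydroxyl group. What changes in this step is this: a carbon-nitrogen bond forms, a carbon-carbon bond breaks, a nitrogen-nitrogen bond breaks and a carbon-nitrogen single bond becomes a double bond; the class of this step holds steps that start from one molecule, taken from a public data set and computed anew, that share one pattern of such changes with it. The class takes in which changing bonds share an atom and leaves out all else in a structure; in size the members go up to 9 non-hydrogen atoms. The reactant is an alpha-hydrazino carboxylic acid, and C8 is its one stereocentre as drawn. Read along the chain, the four reacting atoms run C3, C8, N9, N4, so the two ends of that chain are C3 and N4. C3-N4 forms between these ends, while C8-C3 breaks and N9-N4 breaks. C8-N9 rises to a double bond. At the saddle point the four reacting atoms form a ring of four atoms. The new molecules are ethanimine `[H]/[N:9]=[CH:8]\C`, where C8 now bears the methyl group, a hydrogen and the double bond to N9, and N9 bears one hydrogen, and carbamic acid `[NH2:4][C:3](=O)O`, where C3 now bears the carbonyl oxygen, the hydroxyl group and the amino nitrogen N4. Measured from the minimum at the reactant end of the path, the two barriers share one level, B3LYP-D3(BJ)/def2-SVP, which also gave geometries and harmonic frequencies; the gas counts as ideal, 1 atm, 298.15 K; in this class one molecule passes through the saddle point. The Gibbs free energy of activation is the electronic barrier plus the changes in zero-point energy and thermal enthalpy, plus the entropy term, which is minus the temperature times the change in entropy. In electronic energy the barrier is 66.2 kcal/mol, in free energy 63.4 kcal/mol: this step's correction comes to -2.8 kcal/mol. 55 steps of the class are counted: their median correction is -2.7 kcal/mol, and four of five run from -4.3 kcal/mol to -1.0 kcal/mol; this step's correction lies inside that range. On a further step of the class take 2.7 kcal/mol off the electronic barrier and keep a margin of 1.7 kcal/mol: that held in at least four of five counted steps. Here: 63.5 kcal/mol with the median correction, 63.4 kcal/mol by the calculation: 0.1 kcal/mol apart, inside the margin.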